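`C/[N+:5]([O-:3])=[CH:8]/c1cccs1.CS[C:2]#[CH:9]`

Both reactions start from the same molecule, `C/[N+:5]([O-:3])=[CH:8]/c1cccs1`, with a methyl group and O3 on N5 and a thiophene ring on C8. Both use an alkyne whose C9 end bears hydrogen and whose C2 end bears the group that varies. The methylthio member runs as `C/[N+:5]([O-:3])=[CH:8]/c1cccs1.CS[C:2]#[CH:9]>>CS[C:2]1=[CH:9][C@H:8](c2cccs2)[N:5](C)[O:3]1`, and its alkyne is `[CH:9]#[C:2]SC`. The hydroxymethyl member takes `[CH:9]#[C:2]CO` and ends as `C[N:5]1[O:3][C:2](CO)=[CH:9][C@H:8]1c1cccs1`. In each reaction, C8-C9 and O3-C2 form in the same step, C8-N5 drops to a single bond, and a five-membered ring closes. The triple bond between C2 and C9 ends as the ring's double bond. The varied group sits directly on C2, an atom that takes on a new bond to O3, and C9, the other alkyne carbon, is its neighbour.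

What does the exchange of one group for the other do to the barrier? How long is O3-C2 at each transition state, and how far have the new bonds come? Where does each step end?

All energies here follow one convention: unless something else is named, barriers are counted from the complex of the two partners and given in electronic energy, in the gas phase, at ωB97M-V/def2-TZVP//B3LYP-D3(BJ)/def2-SVP. Setting the two reactions side by side, from the hydroxymethyl member to the methylthio member the barrier in electronic energy above the complex of the two partners at ωB97M-V/def2-TZVP//B3LYP-D3(BJ)/def2-SVP in the gas phase goes down by 1.5 kcal/mol, from 24.1 kcal/mol to 22.6 kcal/mol.

The new bond at the varied carbon is O3-C2. At this carbon, O3-C2 at the transition state of the methylthio member, 2.20 Å, is longer than that bond at the transition state of the hydroxymethyl member, 2.15 Å. The new bond at the neighbouring carbon is C8-C9, and the two distances of each structure are best read as a pair. The optimised structures have 2.10 Å for C8-C9 and 2.20 Å for O3-C2 at the transition state of the methylthio member, against 2.07 Å for C8-C9 and 2.15 Å for O3-C2 at the transition state of the hydroxymethyl member.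

How far has each new bond travelled from the reactants toward the product? By bond order is meant the Wiberg bond order in the IAO basis, at B3LYP-D3(BJ)/def2-SVP. On this measure and in distance, the two members are about the same in the C8-C9 distance, the share of its change in bond order that C8-C9 has made and the share of its change in bond order that O3-C2 has made, all at the transition state. Placed along the path, the transition state is early in both members.

At the product end of the path, the reaction energy in electronic energy between the minima at the two ends of the path at ωB97M-V/def2-TZVP//B3LYP-D3(BJ)/def2-SVP in the gas phase for the hydroxymethyl member, -33.9 kcal/mol, is higher than that for the methylthio member, -37.2 kcal/mol.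

The geometry calculations carry barriers of their own. The calculation also yields a barrier of 20.7 kcal/mol in electronic energy above the complex of the two partners at B3LYP-D3(BJ)/def2-SVP in the gas phase for the methylthio member. Beside it stands a barrier of 23.6 kcal/mol in electronic energy above the complex of the two partners at B3LYP-D3(BJ)/def2-SVP in the gas phase for the hydroxymethyl member.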